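`C/C(CC#N)=[C:7]1\[CH2:1][C:3](=O)[O:5]1`

The question: what barrier stands against breaking C1-C3 and O5-C7 in the step `C/C(CC#N)=[C:7]1\[CH2:1][C:3](=O)[O:5]1>>CC(CC#N)=[C:7]=[CH2:1].O=[C:3]=[O:5]`? The step drawn here, read from left to right, is a loss of carbon dioxide from a 4-alkylidene beta-lactone to an allene. The reactant `C/C(CC#N)=[C:7]1\[CH2:1][C:3](=O)[O:5]1` holds a four-membered ring of C7, C1, C3 and O5. C7 is joined to C1 and to the ring oxygen O5, and outside the ring it carries a double bond to a carbon bearing a methyl group and a cyanomethyl group. C1 is a methylene carbon with two hydrogens, joined to C7 and C3. C3 is the carbonyl carbon of the lactone, with its carbonyl oxygen and a single bond to O5. The two ring bonds C1-C3 and O5-C7 break, and the ring comes apart into two molecules. C1-C7 rises to a double bond: C7 in the allene `[CH2:1]=[C:7]=C(C)CC#N` now bears two double bonds, one to the methylene end C1 and one to the carbon with the methyl and cyanomethyl groups. C3-O5 rises to a double bond: C3 in carbon dioxide `O=C=O` now bears two double bonds to oxygen. Gas phase, electronic energies, barriers from the reactant at its lowest located minimum; the geometries come from B3LYP-D3(BJ)/def2-SVP. This step's barrier reads 47.9 kcal/mol at B3LYP/def2-SVP and 47.1 kcal/mol at B3LYP-D3(BJ)/def2-SVP, a move by -0.8 kcal/mol. The median move among 62 steps of its class computed alike is -0.8 kcal/mol; eight of ten are found in the span from -1.4 kcal/mol to -0.4 kcal/mol: this step lies inside that span. For a next step computed alike, put the B3LYP-D3(BJ)/def2-SVP barrier at the B3LYP/def2-SVP barrier plus the class's median, allowance 0.6 kcal/mol: eight of ten or more of the steps counted came within the allowance. Left as it stands, this step's 47.9 kcal/mol at B3LYP/def2-SVP lies 0.8 kcal/mol from its barrier at B3LYP-D3(BJ)/def2-SVP; the class's median added gives a sum of 47.1 kcal/mol, 0.0 kcal/mol away: within the allowance. This step is one of the 62 steps counted.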